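How far apart do two kinds of calculation put the barrier of this step, and what do I allow for on a next step of its class?

Let us read the groups off the drawing, `C/[CH:2]=[CH:9]/[CH2:3][SiH2:5]c1ccncc1>>C[C@@H:2]([CH:9]=[CH2:3])[SiH2:5]c1ccncc1`, before anything else. As drawn, from left to right, this step is a 1,3-silyl shift of an allylsilane.

Take the reactant atom by atom. The silicon, Si5, carries two hydrogens and a pyridine ring, joined through the ring carbon opposite the ring nitrogen. Its fourth bond goes to C3, a methylene carbon. C3 is bonded to C9, which bears one hydrogen and is joined by a double bond to C2. C2 bears one hydrogen and the methyl group at the end of the chain. The double bond C9-C2 is drawn trans: the methyl group and C3 stand on opposite sides of it. Neither alkene carbon carries a heteroatom. Of the three carbons, C3 and C2 are the two ends of the allyl unit, and C9 is its middle.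

Now the bonds. The silyl group leaves one end of that unit and takes up the other. Si5-C3 breaks and Si5-C2 forms, in the same step. C9-C2 drops to a single bond, and C3-C9 rises to a double bond. Si5 keeps its two hydrogens and the pyridine ring.

New in the product is a terminal double bond, with C3 as a methylene end, and a stereocentre at C2, drawn with one configuration, which bears silicon, methyl, hydrogen and C9.

The geometries come from B3LYP-D3(BJ)/def2-SVP; the barriers, electronic energies in the gas phase, count from the reactant at its lowest located minimum. At M06-2X/def2-TZVP this step's barrier is 44.7 kcal/mol, at ωB97M-V/def2-TZVP 46.0 kcal/mol: a move by +1.3 kcal/mol. Its class, 138 steps computed alike, has a median of +1.5 kcal/mol for that change, with eight of ten from +1.1 kcal/mol to +2.0 kcal/mol: this step lies inside that span. In eight of ten or more of these steps the class's median, added to the barrier at M06-2X/def2-TZVP, gave the barrier at ωB97M-V/def2-TZVP to within 0.5 kcal/mol: on a next step of the class computed alike allow for that much. For this step the sum is 46.2 kcal/mol and the barrier at ωB97M-V/def2-TZVP 46.0 kcal/mol: 0.2 kcal/mol apart, within the allowance; with nothing added the two barriers lie 1.3 kcal/mol apart; this step is itself among the 138 steps counted.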